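Which bonds have to be made and broken in `C[C:9](=[O:6])[O:7][CH2:3][CH2:8]OC=O>>C[C:9]([OH:6])=[O:7].O=CO[CH:8]=[CH2:3]`?

As drawn, from left to right, this step is an ester pyrolysis (syn elimination of an acid from a carboxylic or carbonic ester). H8-O6 forms, and H8-C8 and C3-O7 break.

What stands on each side? The left side holds one molecule, `C[C:9](=[O:6])[O:7][CH2:3][CH2:8]OC=O`: a two-carbon chain, C3 joined to C8, with an acetate group bound through O7 at C3. The right side holds two molecules, acetic acid, `CC(=O)O`, and vinyl formate, `C=COC=O`.

What sits at the reacting atoms? Beside H8, C8 carries one further hydrogen and the formate oxygen. C3 carries two hydrogens, and C9 carries a methyl group.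

What becomes of the remaining bonds? H8 passes from C8 to O6, the carbonyl oxygen of the acetate group. C8-C3 rises to a double bond, the vinyl group of the product. O7-C9 rises to a double bond and C9-O6 drops to a single bond, which leaves O6 as the hydroxyl oxygen of the acid.

One set of geometries, optimised at B3LYP-D3(BJ)/def2-SVP, serves both levels; all energies are electronic energies in the gas phase; each reaction energy is taken between the separate, relaxed molecules of the two sides. This step's reaction energy is 19.7 kcal/mol at B3LYP-D3(BJ)/def2-SVP and 17.1 kcal/mol at ωB97M-V/def2-TZVP; that is a shift of -2.6 kcal/mol. In this class, with 220 steps counted, shifts run from -3.3 kcal/mol to -0.9 kcal/mol in eight cases of ten, with a median of -2.0 kcal/mol; this step is among those counted and lies inside that span. As to a further step of the class, its reaction energy at B3LYP-D3(BJ)/def2-SVP less 2.0 kcal/mol stands for the one at ωB97M-V/def2-TZVP; the margin is 1.3 kcal/mol (how far the span above reaches from its median); such a margin covers the move from one level to the other and says nothing of the error left at the second. On this step: 19.7 kcal/mol less 2.0 kcal/mol gives 17.7 kcal/mol; the value computed at ωB97M-V/def2-TZVP is 17.1 kcal/mol; the difference, 0.6 kcal/mol, is inside the margin.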